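What barrier does the step `O(C)c1cc(cc(c1OC)OC)C1=Nc2c(nc(nc2N)N)N[C@@H](C1)c1[c:6](nc(Cl)s1)[Cl:1].c1cccc[c:4]1[O-:8]>>c1[c:4](cccc1)[O:8][c:6]1nc(Cl)sc1[C@H]1Nc2c(c(nc(n2)N)N)N=C(c2cc(OC)c(c(c2)OC)OC)C1.[Cl-:1]` have, and what lengths do C6-O8 and C6-Cl1 have at its transition state?

On seeing the structures, the forecaster reasoned that attack of O8 at C6 would push negative charge mainly onto the neighbouring ring carbon that carries the alkyl substituent. The forecaster thought that this charge could not spread onto the ring nitrogen, and that only the sulfur, the pull of that nitrogen and the remote chlorine would help. It reasoned that the ring would therefore be poorly activated. The forecaster judged phenoxide to be a rather weak nucleophile and chloride a moderate leaving group. The two partners should be strongly bound to each other, since the anion could make contacts with the amino groups and the ring amine hydrogen. Moving the oxygen to C6 should give up part of that binding, and the electron-donating groups of the substrate should offer no help. The forecaster concluded that these factors would push the barrier up. For the transition state it reasoned that oxygen would have to bond substantially before the poorly activated ring would let chlorine go. The forecaster expected C6-O8 to be well formed there, and expected C6-Cl1 to be clearly stretched as the departing chloride took up the charge that the ring could not hold.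

Now the energies. As drawn, the step is an attack by an anionic nucleophile on an aromatic carbon that bears a halogen. The neural network potential OrbMol v2 produced the structures and energies. Barriers start from the partners' complex, in gas-phase free energy (298 K, 1 atm, low modes treated after Grimme).

The calculation arrives at a barrier of 23.8 kcal/mol. The blind forecast of 30.0 kcal/mol for the barrier ended up 6.2 kcal/mol too high. For the step as drawn, the computed energies give a reaction energy of -24.8 kcal/mol, from one end of the path to the other, where the products stay together as one complex. The start is one located arrangement of the partners, in one conformer, which need not be the lowest.

Bonding at the saddle point comes next. GFN2-xTB provided charges and Wiberg bond orders. The optimised structure there has C6-O8 with a bond order of 0.58 in the transition state, C6-Cl1 with a bond order of 0.81 and C4-O8 with a bond order of 1.13.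

Turning to the new bond, the product has C6-O8 at 1.37 Å at the end of the path and the saddle point has a C6-O8 distance of 1.69 Å at the saddle point. The guess of 1.85 Å for C6-O8 ended up 0.16 Å too long.

For the bond that breaks, the reactant shows C6-Cl1 at 1.72 Å at the reactant end and the saddle point shows a C6-Cl1 distance of 1.86 Å in the transition structure. The forecast of 2.15 Å for C6-Cl1 lay 0.29 Å too long. The potential imitates ωB97M-V in def2-TZVPD. The energy of the saddle point was lowered by three tenths of a kcal/mol, a shift fitted to DFT on related steps.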